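A: How high is the barrier in this amide?

B: Take the drawing first: `c1cc(c(Cl)cc1Cl)CN1[N:4]=[C:6]([C:1]([NH:2][c:3]2ccnc([cH:5]2)C)=[O:7])[C@@H]2[C@@H]1CCCCC2`.

A: I read a carbonyl carbon C1 bearing O7. It is bonded to N2 and to C6 of a pyrazoline ring fused to a cycloheptane ring, and a dichlorobenzyl group sits on the other ring nitrogen. N2 carries H2 and C3 of a methylpyridine ring.

B: What happens here is a turn around the carbon-nitrogen bond of an N-aryl amide.

A: Where do the numbers come from?

B: The source of both geometries and energies is OrbMol v2, which is a neural network potential.

A: Which atom sits on the side of O7 at each end of the path?

B: The side of O7 is held by C3 at the start and by H2 at the end.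

A: What happens at the transition state around O7?

B: The torsion angle O7-C1-N2-H2 reads 111° at the transition state, against about 175° at the start and about 10° at the end. At the start the dihedral angle O7-C1-N2-C3 is about 0°, at the transition state -117°, at the end about -165°. At the transition state both groups on N2 lean away from O7, one on each face of the carbonyl plane.

A: What does the bond C1-N2 do, and the nitrogen on it?

B: C1-N2 comes to 1.44 Å at the saddle, against 1.37 Å at the start and 1.37 Å at the end. The angle sum at N2 moves from 360° through about 340° at the saddle to 360°.

A: Does the methylpyridine ring stay still during all this?

B: A turn about C3-N2 comes with the motion. The tilt about C3-N2, counted from flat, is about 5° at the start, about 35° in the transition structure and about 40° at the end.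

A: And the pyrazoline ring on C1, with N4 beside C6?

B: At the saddle point the contact H2···N4 stands at 2.8 Å; it is 2.2 Å at the start and 3.8 Å at the end. At the start C1-C6 is 1.49 Å, at the saddle point 1.47 Å, at the end 1.48 Å. At the transition state the departure from flat about C1-C6 comes to about 15°; it is about 5° at the start and about 30° at the end.

A: Now the energies.

B: The measure is gas-phase electronic energy, from the first minimum, where nothing else is named. The climb to the saddle point costs a 15.6 kcal/mol barrier in electronic energy. The path was followed from a single initial conformer.

A: And with thermal terms included?

B: The treatment gives 15.0 kcal/mol as the free energy of activation at 298 K and one atmosphere (low modes treated after Grimme). Counted from the start, the final form is 6.5 kcal/mol higher in electronic energy. In free energy at 298 K the end lies at 6.1 kcal/mol against the start. The final form faces a barrier of 9.1 kcal/mol in electronic energy for the way back.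

A: What was the source trained on?

B: OrbMol v2 mimics ωB97M-V/def2-TZVPD.

A: Were both ways over the top followed?

B: Only one of the two ways over the top was followed.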